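`C[C:8](C)=[N+:9](C1CC1)[BH3-:6]>>C[CH:8](C)[N:9](C1CC1)[BH2:6]`

`C[C:8](C)=[N+:9](C1OCCO1)[BH3-:6]>>C[CH:8](C)[N:9](C1OCCO1)[BH2:6]`

The pair shown is made of two reactions of a single class: each time, from left to right as drawn, a hydride shift from boron to carbon in the Lewis adduct of a borane and an imine.

One group separates the two structures: the substituent on N9 is a cyclopropyl ring in the cyclopropyl member and a 1,3-dioxolan-2-yl ring in the 1,3-dioxolan-2-yl member. The cyclopropyl group is a three-membered ring of carbon atoms. The 1,3-dioxolan-2-yl group is a five-membered ring with two oxygen atoms, attached through the carbon that stands between them. On the left-hand side of both reactions, N9 bears a formal positive charge and a double bond to C8, which carries two methyl groups; B6 is bonded to N9, bears a formal negative charge and holds three hydrogens, one of them H6. On the right-hand side stands a neutral molecule: C8 carries the former H6 beside the two methyl groups, and B6 holds two hydrogens. The bond that the right-hand side has and the left-hand side has not is H6-C8, which forms. B6-H6 breaks and is lost, and C8-N9 drops to a single bond. On each side the changed group is bonded directly to N9, an atom whose bond to C8 changes, and it is separated from C8 and from B6 by N9 alone.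

In the solvent model no structure is relaxed again: reactants and products stand as optimised in the gas phase; for both members the reaction energy is taken between the reactant and the product, each at its lowest located minimum, right-hand side less left-hand side; two reaction energies within 1.0 kcal/mol of each other are too close to call; otherwise the more negative one is named as the lower; the reaction energies compared are electronic ones, from the single level B3LYP-D3(BJ)/def2-SVP.

Taken in the gas phase, the reaction energy is -24.1 kcal/mol in the cyclopropyl member's case and -29.5 kcal/mol in the 1,3-dioxolan-2-yl member's; the two differ by 5.4 kcal/mol, with the 1,3-dioxolan-2-yl member the lower.

In a conductor-like polarizable continuum model of toluene, -20.1 kcal/mol is computed as the reaction energy of the cyclopropyl member, -26.2 kcal/mol as that of the 1,3-dioxolan-2-yl member: the 1,3-dioxolan-2-yl member is lower in reaction energy by 6.1 kcal/mol.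

Run the 1,3-dioxolan-2-yl member's reaction forwards and the cyclopropyl member's backwards, on paper: the energy of that exchange is the 1,3-dioxolan-2-yl member's reaction energy less the cyclopropyl member's.

On going from the gas phase to the conductor-like model of toluene the reaction energy of the cyclopropyl member shifts by +4.0 kcal/mol, the one of the 1,3-dioxolan-2-yl member by +3.3 kcal/mol; with its sign, the difference is -5.4 kcal/mol before and -6.1 kcal/mol after the change, 0.7 kcal/mol apart.

Within the class (130 counted pairs from 95 reactions), a pair's difference changes by a median of 0.3 kcal/mol, against 3.2 kcal/mol for a reaction energy alone, both as sizes; in eight pairs out of ten the change is 0.5 kcal/mol or less; 86 pairs can be ranked in the gas phase, and in the conductor-like model of toluene the ranking is unchanged in 78, reversed in none and lost, as too close, in 8; this pair was itself counted for the class.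

If a further pair from the class is to be judged, carry the difference in the gas phase over unchanged; eight times out of ten the difference in the conductor-like model of toluene lies within 0.5 kcal/mol of that; in 78 of the 86 ranked pairs the lower member stays the same; a difference changes by 0.3 kcal/mol in the median, a reaction energy on its own shifts by 3.2 kcal/mol: at least twice as much; the accuracy of the continuum model is not what these counts test.

Held against that rule, this pair's difference changes by 0.7 kcal/mol, outside the rule's 0.5 kcal/mol; the 1,3-dioxolan-2-yl member stays the lower member, in the gas phase and in the conductor-like model of toluene.

How often such an estimate holds was counted on some computed cases of the class; for further cases it may hold less often.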